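A ring of five atoms carries the bond changes at the saddle point of `CC(=O)[CH:3]=[N+:5]=[N-:1].C/[N:9]=[CH:8]/CCC#N>>CC(=O)[C@@H:3]1[N:5]=[N:1][N:9](C)[C@@H:8]1CCC#N`: C3, N5, N1, N9 and C8.

The step drawn here, read from left to right, is a 1,3-dipolar cycloaddition of a diazo compound to an imine.

Which atoms does the diazo compound bring to that ring? In `CC(=O)[CH:3]=[N+:5]=[N-:1]`, C3 carries one hydrogen and an acetyl group, and a double bond joins it to N5. N5 bears the formal positive charge and has a double bond to the end atom N1, which bears the formal negative charge.

What does the imine bring? In `C/[N:9]=[CH:8]/CCC#N`, a double bond joins C8 to N9. N9 carries a methyl group. C8 carries one hydrogen and a chain of two methylene groups that ends in a cyano group.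

Which bonds form between the two molecules? There are two. C3-C8 forms between the substituted carbon of the diazo compound and the carbon of the imine. N1-N9 forms between the end nitrogen of the diazo compound and the nitrogen of the imine.

What happens to the bonds already present? C3-N5 drops to a single bond, and C8-N9 drops to a single bond. N5-N1 is drawn as a double bond on both sides of the arrow. No bond breaks in the reaction as drawn.

What is new in the product? In `CC(=O)[C@@H:3]1[N:5]=[N:1][N:9](C)[C@@H:8]1CCC#N`, the sequence C3, N5, N1, N9, C8 is closed into a ring, and the formal charges are gone. C3 now bears the acetyl group, one hydrogen and its ring bonds. C8 bears the chain, one hydrogen and its ring bonds. Both are drawn as stereocentres. N9 bears the methyl group and has three single bonds.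

B3LYP-D3(BJ)/def2-SVP, gas phase, for energies, geometries and harmonic frequencies alike; in this class two molecules meet at the saddle point, and both barriers count from the separated molecules.

Zero-point energy is what a molecule's vibrations keep at absolute zero; a barrier takes in its change from starting point to saddle point.

This reaction's barrier: 21.3 kcal/mol in electronic energy, 22.8 kcal/mol with zero-point energy; the correction is +1.5 kcal/mol.

In the 54 reactions counted for this class the median correction is +1.7 kcal/mol, four in five from +1.2 kcal/mol to +2.1 kcal/mol.

Among these reactions a correction of +1.7 kcal/mol brought the electronic barrier to the one with zero-point energy, within a margin of 0.5 kcal/mol, in at least four cases in five.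

This reaction's own sum, 23.0 kcal/mol, misses the computed 22.8 kcal/mol by 0.2 kcal/mol: inside the margin.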